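`CO[CH2:9][CH2:4][Se@@:8](C)=[O:3]`

A methoxy oxygen on C9 and a selenium atom on C4 mark the two neighbouring carbons of the reactant in `CO[CH2:9][CH2:4][Se@@:8](C)=[O:3]>>CO[CH:9]=[CH2:4].C[Se:8][OH:3]`. The step drawn here, read from left to right, is a selenoxide syn elimination. The reactant `CO[CH2:9][CH2:4][Se@@:8](C)=[O:3]` is a single neutral molecule, an open chain with no ring. Its chain runs from a methyl group through the ether oxygen to C9, on to C4 and then to Se8. C9 is a methylene carbon: it bears the ether oxygen, C4 and two hydrogens, one of which is the named H9. C4 is also a methylene carbon, bonded to C9 and Se8 and carrying two hydrogens that no bond change touches. Se8 bears three groups: C4, a methyl group, and O3, which is drawn with a double bond to selenium and has no other partner. The structure is drawn with a defined configuration at Se8. Along the chain, C4 and Se8 stand between C9 and O3. Two bonds break and one forms. H9-C9 breaks and H9-O3 forms, handing H9 from carbon to oxygen. C4-Se8 breaks, detaching selenium from the carbon chain. C9-C4 rises to a double bond. One molecule gives two: `[CH2:4]=[CH:9]OC`, methyl vinyl ether, in which the new carbon-carbon double bond has C9 bearing the methoxy group and one hydrogen and C4 as a methylene end; and `C[Se:8][OH:3]`, in which Se8 keeps its methyl group and bears O3 as a hydroxyl group, with the selenium-oxygen bond drawn single. Both barriers are electronic energies in the gas phase, counted from the reactant at its lowest located minimum, on geometries from B3LYP-D3(BJ)/def2-SVP. At B3LYP-D3(BJ)/def2-SVP this step's barrier is 20.6 kcal/mol, at B3LYP-D3(BJ)/def2-TZVP 23.1 kcal/mol: a move by +2.5 kcal/mol. In its class, 35 steps computed alike, the same change comes to +2.8 kcal/mol in the median and to between +1.9 kcal/mol and +3.3 kcal/mol in eight of ten: this step lies inside that span. What to allow for on a next step of this class computed alike: 0.9 kcal/mol around the barrier at B3LYP-D3(BJ)/def2-SVP with the class's median added, as in eight of ten or more of these steps. For this step too the sum came within the allowance: 23.4 kcal/mol, 0.3 kcal/mol from its barrier at B3LYP-D3(BJ)/def2-TZVP; without the median added the miss is 2.5 kcal/mol; this step is itself among the 35 steps counted.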